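`C#C[C:9](=[O:6])[NH:5][CH3:1]`

Two bonds have to be dealt with in this step: C1-N5 breaks and C1-O6 forms. Whoever wants to trust a barrier has to know what moves, so the structures come before any number. In the reactant `C#C[C:9](=[O:6])[NH:5][CH3:1]` the methyl carbon C1 hangs on the nitrogen N5, which also carries a hydrogen and is joined to the carbonyl carbon C9. In the product `[H]/[N:5]=[C:9](\C#C)[O:6][CH3:1]` the same methyl group is attached to O6. The drawn structures show two further changes: N5-C9 rises to a double bond, and C9-O6 drops to a single bond. The ethynyl group on C9 is drawn the same on both sides.

What does the methyl group pass through on its way from nitrogen to oxygen? At the saddle point the reacting atoms C1, N5, C9 and O6 form a ring of four atoms.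

How high is that saddle point, and from where is the height counted? A height means nothing until its convention is fixed: barriers are counted from the minimum at the reactant end of the path; unless something else is named they are given in electronic energy, in the gas phase, at B3LYP-D3(BJ)/def2-SVP. The saddle point and the minima on both sides of it were optimised at that level, and every other level is a single point on those structures. How much does the answer depend on which of them is asked?

For the climb from the amide to the four-membered ring, the calculation gives a barrier of 74.7 kcal/mol in electronic energy above the minimum at the reactant end of the path at B3LYP-D3(BJ)/def2-SVP in the gas phase. With the same functional, asked again as a single point, it gives a barrier of 75.0 kcal/mol in electronic energy above the minimum at the reactant end of the path at B3LYP/def2-SVP//B3LYP-D3(BJ)/def2-SVP in the gas phase. The other functional, with its own basis set, gives a barrier of 79.0 kcal/mol in electronic energy above the minimum at the reactant end of the path at M06-2X/def2-TZVP//B3LYP-D3(BJ)/def2-SVP in the gas phase.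

And where does the path end, relative to its start? The geometry's own level gives a reaction energy of 18.5 kcal/mol in electronic energy between the minima at the two ends of the path at B3LYP-D3(BJ)/def2-SVP in the gas phase. Next comes a reaction energy of 18.4 kcal/mol in electronic energy between the minima at the two ends of the path at B3LYP/def2-SVP//B3LYP-D3(BJ)/def2-SVP in the gas phase. The third value is a reaction energy of 15.7 kcal/mol in electronic energy between the minima at the two ends of the path at M06-2X/def2-TZVP//B3LYP-D3(BJ)/def2-SVP in the gas phase.

What remains to be asked is how much the barrier moves against the geometry's own level, taken in the same order. According to the calculation, going from B3LYP-D3(BJ)/def2-SVP to B3LYP/def2-SVP//B3LYP-D3(BJ)/def2-SVP, in electronic energy in the gas phase, moves the barrier, counted from the minimum at the reactant end of the path, by 0.3 kcal/mol, which counts as about the same. For the other functional, going from B3LYP-D3(BJ)/def2-SVP to M06-2X/def2-TZVP//B3LYP-D3(BJ)/def2-SVP, in electronic energy in the gas phase, raises the barrier, counted from the minimum at the reactant end of the path, by 4.3 kcal/mol.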